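`CCC(=O)[C@H:5]1[CH2:4][C:1](C(F)(F)F)=[N:9]1>>CCC(=O)/[CH:5]=[N:9]/[C:1](C(F)(F)F)=[CH2:4]`

`FC(F)(F)[C:1]1=[N:9][C@H:5](c2ncco2)[CH2:4]1>>FC(F)(F)[C:1](/[N:9]=[CH:5]/c1ncco1)=[CH2:4]`

Read from left to right, both reactions drawn here are of one class: each is a four-electron ring opening of a 1-azetine.

What stays the same in both is the ring and everything that happens to it. Each reactant is a four-membered ring of three carbons and one nitrogen, running C1, N9, C5, C4 and back to C1. C1 carries a trifluoromethyl group and is joined to N9 by the ring's double bond; C4 is a methylene carbon; C5 is a stereocentre bearing one hydrogen and the varied group. In the propanoyl member and the oxazol-2-yl member alike, C4-C5 breaks and no new bond forms. C1-N9 drops to a single bond, N9-C5 rises to a double bond, and C4-C1 rises to a double bond. The one change between the members stands on C5, an atom of the breaking bond. The propanoyl member carries there a propanoyl group, attached through its carbonyl carbon. The oxazol-2-yl member carries a five-membered ring of three carbons, one nitrogen and one oxygen, attached through the carbon between its two heteroatoms. Each product is an open chain in which C4 is a terminal methylene carbon, C1 bears the trifluoromethyl group, and C5 bears its hydrogen and the varied group.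

The kind of energy and the level stay the same throughout: electronic energy, at B3LYP-D3(BJ)/def2-SVP; at 1.0 kcal/mol or less a gap counts as too close to call; both media use one set of geometries, optimised in the gas phase; both members' barriers are counted from the reactant at its lowest located minimum.

The barriers in the gas phase are 31.7 kcal/mol for the propanoyl member and 28.5 kcal/mol for the oxazol-2-yl member; between the two lies a gap of 3.2 kcal/mol, the oxazol-2-yl member being the lower.

The propanoyl member's barrier stands at 31.6 kcal/mol and the oxazol-2-yl member's at 28.3 kcal/mol in a conductor-like polarizable continuum model of toluene: the oxazol-2-yl member has the lower barrier, by 3.3 kcal/mol.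

Going from the gas phase to the conductor-like model of toluene, the barrier of the propanoyl member moves by -0.1 kcal/mol, that of the oxazol-2-yl member by -0.2 kcal/mol; with its sign, as the oxazol-2-yl member's barrier less the propanoyl member's, the gap reads -3.2 kcal/mol and then -3.3 kcal/mol: a move of 0.1 kcal/mol.

Taking the counted pairs of the class together, 399 pairs of 336 reactions, a barrier's move has a median size of 0.2 kcal/mol, a gap's move one of 0.2 kcal/mol, and eight of ten gaps move by no more than 0.5 kcal/mol; where the gap is called in the gas phase, in 266 pairs, the order holds in the conductor-like model of toluene in 256, turns in none and is too close to call in 10; this pair is among those counted.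

Where a further pair of the class comes in, the gap in the conductor-like model of toluene is usually found within 0.5 kcal/mol of the gap in the gas phase; a barrier's own median move, 0.2 kcal/mol, does not exceed a gap's 0.2 kcal/mol; what is counted is what the change of medium does to a pair's gap, not the error of the continuum model.

Here the gap moves by 0.1 kcal/mol, which is within the allowance of 0.5 kcal/mol; and the order stands: the lower barrier is the oxazol-2-yl member's in the gas phase and in the conductor-like model of toluene.

How often such an estimate holds was counted on some computed cases of the class; for further cases it may hold less often.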